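Here is today's step: `C1CCC([C@H:4]2[N:2]=[CH:5][CH2:8]2)C1>>C1CCC(/[CH:4]=[N:2]\[CH:5]=[CH2:8])C1`.

Which bonds have to change? Look at the four-membered ring of N2, C5, C8 and C4, with the cyclopentyl group on C4. The ring bond C8-C4 breaks. C8-C5 rises to a double bond, N2-C4 rises to a double bond, and C5-N2 drops to a single bond. Nothing forms between atoms that were apart at the start.

As drawn, from left to right, this step is a four-electron ring opening of a 1-azetine.

Where do the structures come from? The saddle point and the minima on both sides were optimised at B3LYP-D3(BJ)/def2-SVP in gas phase. Every other level you meet today is a single point on those structures. So you have two questions to keep in mind. How high is the barrier, and how far does the number differ from level to level?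

Unless something else is named, an energy here is an electronic energy at B3LYP-D3(BJ)/def2-SVP in the gas phase, and a barrier is counted from the reactant at its lowest located minimum.

Take the shifts before the barriers. Begin by dropping one term from the name of the level: in electronic energy in the gas phase, the change from B3LYP-D3(BJ)/def2-SVP to B3LYP/def2-SVP//B3LYP-D3(BJ)/def2-SVP moves the barrier, counted from the reactant at its lowest located minimum, by 0.2 kcal/mol, which counts as about the same. Now keep that term and swap the basis set: in electronic energy in the gas phase, the change from B3LYP-D3(BJ)/def2-SVP to B3LYP-D3(BJ)/6-31G(d)//B3LYP-D3(BJ)/def2-SVP moves the barrier, counted from the reactant at its lowest located minimum, by 0.1 kcal/mol, which counts as about the same. What about another functional on the original basis set? Here, in electronic energy in the gas phase, the change from B3LYP-D3(BJ)/def2-SVP to PBE0-D3(BJ)/def2-SVP//B3LYP-D3(BJ)/def2-SVP raises the barrier, counted from the reactant at its lowest located minimum, by 3.4 kcal/mol. The last two levels carry another functional and another basis set. Take the one named with the letter M: in electronic energy in the gas phase, the change from B3LYP-D3(BJ)/def2-SVP to ωB97M-V/def2-TZVP//B3LYP-D3(BJ)/def2-SVP raises the barrier, counted from the reactant at its lowest located minimum, by 3.1 kcal/mol. And for the one named with the letter X, in electronic energy in the gas phase, the change from B3LYP-D3(BJ)/def2-SVP to ωB97X-D/def2-TZVP//B3LYP-D3(BJ)/def2-SVP raises the barrier, counted from the reactant at its lowest located minimum, by 4.2 kcal/mol.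

So how high is the barrier itself? Here are the values, with the level of the geometry in front and the others in the order you have just walked through.

Keeping the structures of the saddle point and of the minima on both sides as B3LYP-D3(BJ)/def2-SVP gave them, the barrier in electronic energy above the reactant at its lowest located minimum in the gas phase is 36.7 kcal/mol at B3LYP-D3(BJ)/def2-SVP, 36.8 kcal/mol at B3LYP/def2-SVP, 36.8 kcal/mol at B3LYP-D3(BJ)/6-31G(d), 40.0 kcal/mol at PBE0-D3(BJ)/def2-SVP, 39.8 kcal/mol at ωB97M-V/def2-TZVP and 40.8 kcal/mol at ωB97X-D/def2-TZVP.

Now turn to the two ends of the step, again level by level. Start from a reaction energy in electronic energy between the separate, relaxed molecules of the two sides at B3LYP-D3(BJ)/def2-SVP in the gas phase that comes to -6.9 kcal/mol. Next comes a reaction energy in electronic energy between the separate, relaxed molecules of the two sides at B3LYP/def2-SVP//B3LYP-D3(BJ)/def2-SVP in the gas phase that comes to -7.0 kcal/mol. With the basis set swapped, you have a reaction energy in electronic energy between the separate, relaxed molecules of the two sides at B3LYP-D3(BJ)/6-31G(d)//B3LYP-D3(BJ)/def2-SVP in the gas phase that comes to -6.0 kcal/mol. The calculation then places the step at a reaction energy in electronic energy between the separate, relaxed molecules of the two sides at PBE0-D3(BJ)/def2-SVP//B3LYP-D3(BJ)/def2-SVP in the gas phase that comes to -1.6 kcal/mol. Of the last two levels, the one named with the letter M yields a reaction energy in electronic energy between the separate, relaxed molecules of the two sides at ωB97M-V/def2-TZVP//B3LYP-D3(BJ)/def2-SVP in the gas phase that comes to -2.4 kcal/mol. The one named with the letter X closes the series with a reaction energy in electronic energy between the separate, relaxed molecules of the two sides at ωB97X-D/def2-TZVP//B3LYP-D3(BJ)/def2-SVP in the gas phase that comes to -2.9 kcal/mol.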